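Which groups sit on or next to the reacting atoms in `C[N+:1](=[CH2:5])[C-:3](C#N)[C:4](CC#N)=[O:8]>>C[N:1]1[CH2:5][O:8][C:4](CC#N)=[C:3]1C#N`? N1 carries a positive formal charge, a methyl group and a double bond to C5, a methylene end with two hydrogens. C3, bonded to N1, carries the negative formal charge and a cyano group. C4, bonded to C3, is a carbonyl carbon with a cyanomethyl group and the oxygen O8.

As drawn, from left to right, this step is a ring closure of an acyl azomethine ylide to a 4-oxazoline.

What is each molecule? The reactant is an open chain with two opposite formal charges. The product is a neutral molecule with one five-membered ring.

Which bonds are new, and which are gone? C5-O8 is the one new bond, and it joins the methylene carbon to the carbonyl oxygen. No bond between labelled atoms is lost outright. N1-C5 drops to a single bond, C4-O8 drops to a single bond, and C3-C4 rises to a double bond.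

What stands at the reacting atoms on the product side? C5 is a ring methylene between N1 and O8. O8 is an ether oxygen bonded to C5 and C4, and C4 is now an alkene carbon.

One set of geometries, optimised at B3LYP-D3(BJ)/def2-SVP, serves both levels; by reaction energy is meant the difference between the reactant and the product, each at its lowest located minimum; electronic energies in the gas phase are used throughout.

At M06-2X/def2-TZVP this step's reaction energy is -4.8 kcal/mol; at ωB97M-V/def2-TZVP it is -5.8 kcal/mol; the shift is -1.0 kcal/mol.

Within the class, over 55 counted steps, the median shift is -1.2 kcal/mol, with eight of ten between -1.5 kcal/mol and -0.7 kcal/mol; this step, one of those counted, lies inside that span.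

On a further step of the class, the reaction energy at ωB97M-V/def2-TZVP is estimated as the one at M06-2X/def2-TZVP less 1.2 kcal/mol; 0.5 kcal/mol is the margin, as far as that span reaches from the median; it is the shift's spread that the margin measures: how near either level comes to the true value is another matter.

On this step: -4.8 kcal/mol less 1.2 kcal/mol gives -6.0 kcal/mol, where ωB97M-V/def2-TZVP gives -5.8 kcal/mol; the difference, 0.2 kcal/mol, is inside the margin; if the 1.2 kcal/mol is left out, the gap comes to 1.0 kcal/mol.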